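Notes for later, structures first. `C=C/[CH:5]=[N+:4](\C)[CH2-:3]` carries a vinyl group on C5, a methyl group on N4 and two hydrogens on C3, the methylene end with the formal minus charge. The formal plus charge sits on N4. `CO[C:2]#[CH:7]` carries a methoxy group on C2 and a single hydrogen on C7. Each partner has one substituted reacting carbon and one unsubstituted reacting carbon, and the two partners can meet in two orientations.

One orientation is the substituted carbon at substituted carbon path: `C=C/[CH:5]=[N+:4](\C)[CH2-:3].CO[C:2]#[CH:7]>>C=C[C@H:5]1[N:4](C)[CH2:3][CH:7]=[C:2]1OC`. Here C5-C2 and C3-C7 form and give `C=C[C@@H]1C(OC)=CCN1C`. The rival is the substituted carbon at unsubstituted carbon path: `C=C/[CH:5]=[N+:4](\C)[CH2-:3].CO[C:2]#[CH:7]>>C=C[C@@H:5]1[N:4](C)[CH2:3][C:2](OC)=[CH:7]1`. Here C5-C7 and C3-C2 form and give `C=C[C@H:5]1[CH:7]=[C:2](OC)[CH2:3][N:4]1C`. Both paths form two bonds and close a five-membered ring that contains N4, and in both C5-N4 drops to a single bond. The triple bond of the methoxy partner ends up as the ring double bond. In the product of the substituted carbon at substituted carbon path, C2 with its methoxy group is bonded directly to C5. In the other product, C7 stands between C2 and C5.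

What would one expect from the structures alone? The forecaster reasoned that the vinyl group would spread the filled frontier orbital into its extra double bond and leave the largest coefficient at C3. It thought that the empty orbital of that partner would lean toward C5. The forecaster argued that the methoxy oxygen would make the filled orbital largest at C7 and the empty one largest at C2. Matching large coefficients would then join C3 to C2 and C5 to C7 from either frontier pairing. It reasoned that this pairing would also keep the vinyl and methoxy groups apart in the forming ring. The forecaster expected that the path joining C5 to C7 would have the lower barrier, and that a definite gap would separate the two.

Unless something else is named, an energy here is an electronic energy at ωB97M-V/def2-TZVP on geometries from B3LYP-D3(BJ)/def2-SVP in the gas phase and a barrier is counted from the separated molecules. On the direction, the blind forecast that the substituted carbon at unsubstituted carbon path would have the lower barrier holds: the barrier in electronic energy above the separated molecules at ωB97M-V/def2-TZVP//B3LYP-D3(BJ)/def2-SVP in the gas phase on the substituted carbon at unsubstituted carbon path, -0.5 kcal/mol, is lower than that on the substituted carbon at substituted carbon path, 0.6 kcal/mol. The blind forecast of 2.5 kcal/mol for the gap by which the substituted carbon at unsubstituted carbon path would lie below the other, both barriers taken in electronic energy above the separated molecules at ωB97M-V/def2-TZVP//B3LYP-D3(BJ)/def2-SVP in the gas phase, came out 1.4 kcal/mol too large, which counts as a hit.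

Now to the saddle points, where two lengths per path are what to look at. By bond order is meant the Wiberg bond order in the IAO basis, by charge the IAO charge, at B3LYP-D3(BJ)/def2-SVP. The reacting atoms form a ring of five atoms at both transition states. The transition state is early in both paths. Take the substituted carbon at substituted carbon path: its optimised structure has C5-C2 at 2.48 Å and C3-C7 at 2.53 Å at the transition state of the substituted carbon at substituted carbon path. C3-C7 and C5-C2 are about equally far along at the transition state of the substituted carbon at substituted carbon path. Turning to the substituted carbon at unsubstituted carbon path, C3-C2 at the transition state of the substituted carbon at unsubstituted carbon path, 2.38 Å, is shorter than C5-C7, 2.68 Å.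

Time to set the two barriers side by side. The substituted carbon at unsubstituted carbon path is favoured over the substituted carbon at substituted carbon path, of the paths computed. In numbers, the barrier in electronic energy above the separated molecules at ωB97M-V/def2-TZVP//B3LYP-D3(BJ)/def2-SVP in the gas phase of the substituted carbon at unsubstituted carbon path lies 1.1 kcal/mol below that of the substituted carbon at substituted carbon path.

What separates the two saddle points? Start with charge. The two paths are about the same in the charge on C5 and the charge on C3, all at the transition state. The atoms of the former triple bond are the next place to look. On the substituted carbon at substituted carbon path the calculation places 0.11 e on C2 at the transition state of the substituted carbon at substituted carbon path and -0.36 e on C7. The substituted carbon at unsubstituted carbon path has -0.37 e on C7 at the transition state of the substituted carbon at unsubstituted carbon path and 0.12 e on C2.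

As for the products, the reaction energy in electronic energy between the separate, relaxed molecules of the two sides at ωB97M-V/def2-TZVP//B3LYP-D3(BJ)/def2-SVP in the gas phase on the substituted carbon at substituted carbon path, -93.7 kcal/mol, and that on the substituted carbon at unsubstituted carbon path, -94.4 kcal/mol, are about the same. One more pair of barriers closes these notes: the barrier in electronic energy above the separated molecules at B3LYP-D3(BJ)/def2-SVP in the gas phase on the substituted carbon at substituted carbon path, -0.6 kcal/mol, is higher than that on the substituted carbon at unsubstituted carbon path, -2.1 kcal/mol.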